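Start with the groups around the reacting atoms in `O=[C:6]1[C@@H:2]2[C@@H](c3ccsc3)C[C@@H:5]([CH:3]=[CH:7]2)[O:8]1>>O=[C:6]=[O:8].c1cc([C@H]2C[CH:5]=[CH:3][CH:7]=[CH:2]2)cs1`. C2 carries the carbonyl carbon C6 and stands beside the ring carbon that bears the thiophene ring. C5 carries the ring oxygen O8 and stands beside a methylene group. C2 is joined to C7 and C5 to C3, and C7 and C3 share the one alkene of the bicycle. The carbon ring has six members, and C6 and O8 form the lactone bridge across it.

As drawn, from left to right, this step is a retro-Diels-Alder loss of carbon dioxide from the bicyclic adduct of a 2-pyrone and an alkene.

Two bonds break, C2-C6 and C5-O8. O8-C6 rises to a double bond, and C6 and O8 leave as carbon dioxide with the second oxygen. In the ring that remains, C2-C7 and C3-C5 each rise to a double bond, while C7-C3 drops to a single bond.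

How high is the saddle point on this route? And what does a quoted barrier become when the kind of energy is named differently?

Unless something else is named, an energy here is an electronic energy at ωB97M-V/def2-TZVP on geometries from B3LYP-D3(BJ)/def2-SVP in the gas phase, and a barrier is counted from the reactant at its lowest located minimum. On that footing the step carries a 38.3 kcal/mol barrier above the reactant at its lowest located minimum, in electronic energy at ωB97M-V/def2-TZVP//B3LYP-D3(BJ)/def2-SVP in the gas phase. The first correction is zero-point energy, and with it the step carries a 35.7 kcal/mol barrier above the reactant at its lowest located minimum, in electronic energy with zero-point energy at ωB97M-V/def2-TZVP//B3LYP-D3(BJ)/def2-SVP in the gas phase.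

The enthalpy of activation is the heat needed at constant pressure to bring the reactant up to the saddle point. The calculation places that quantity as a 36.1 kcal/mol barrier above the reactant at its lowest located minimum, in enthalpy at ωB97M-V/def2-TZVP//B3LYP-D3(BJ)/def2-SVP in the gas phase.

Free energy is the next kind, and the harmonic treatment of the vibrations yields a 35.1 kcal/mol barrier above the reactant at its lowest located minimum, in free energy (harmonic, 1 atm) at ωB97M-V/def2-TZVP//B3LYP-D3(BJ)/def2-SVP in the gas phase. The low modes get a treatment of their own in a 35.2 kcal/mol barrier above the reactant at its lowest located minimum, in free energy (low modes after Grimme, 1 atm) at ωB97M-V/def2-TZVP//B3LYP-D3(BJ)/def2-SVP in the gas phase.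

The standard state is the last thing varied. The harmonic treatment then yields a 35.1 kcal/mol barrier above the reactant at its lowest located minimum, in free energy (harmonic, 1 M) at ωB97M-V/def2-TZVP//B3LYP-D3(BJ)/def2-SVP in the gas phase. The low-mode treatment yields a 35.2 kcal/mol barrier above the reactant at its lowest located minimum, in free energy (low modes after Grimme, 1 M) at ωB97M-V/def2-TZVP//B3LYP-D3(BJ)/def2-SVP in the gas phase.

From where does the count start? One molecule enters this step, so no partner has to be brought up to it. Two starting points remain for that molecule: its lowest minimum, used so far, and the end of the path itself. Taken from the path's end, the step carries a 38.3 kcal/mol barrier above the minimum at the reactant end of the path, in electronic energy at ωB97M-V/def2-TZVP//B3LYP-D3(BJ)/def2-SVP in the gas phase.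

Where does the step lead?

The step shows a reaction energy between the minima at the two ends of the path, in electronic energy at B3LYP-D3(BJ)/def2-SVP in the gas phase that comes to -7.4 kcal/mol.

The step shows a reaction energy between the minima at the two ends of the path, in electronic energy at ωB97M-V/def2-TZVP//B3LYP-D3(BJ)/def2-SVP in the gas phase that comes to -4.2 kcal/mol.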